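In `O=[C:5]=[C:4](Cl)Cl.CC(C)C[C:8]#[C:9]C(F)(F)F>>CC(C)C[C:8]1=[C:9](C(F)(F)F)[C:5](=O)[C:4]1(Cl)Cl` the bonds to make are C4-C8 and C5-C9. As drawn, from left to right, this step is a [2+2] cycloaddition of a ketene with an alkyne to a cyclobutenone. The ketene has two carbons. C5 is bonded to the oxygen and to C4 by double bonds, and C4 bears two chlorine atoms. The alkyne has its triple bond between C8 and C9, with no hydrogen on either carbon. C8 bears an isobutyl group, attached through its methylene carbon, and C9 bears a trifluoromethyl group. The drawing pairs the ends this way: the chlorine-bearing C4 joins the isobutyl-bearing C8, and the oxygen-bearing C5 joins the trifluoromethyl-bearing C9. No pair of atoms comes apart in this change. C4-C5 drops to a single bond, and C8-C9, triple in the alkyne, is a double bond in the product. The product has a four-membered carbon ring made of C4, C5, C9 and C8, in that order around the ring. In it C5 is a ketone carbon with C4 and C9 as its ring neighbours, and C4 has four single bonds, two of them to chlorine. A barrier is counted from the separated molecules; one level serves throughout, B3LYP-D3(BJ)/def2-SVP, and the energies are electronic; nothing was optimised in a solvent model: the gas-phase geometries are kept, and the energy in such a model is computed on them as they are. From the gas phase to a conductor-like polarizable continuum model of acetonitrile this step's barrier goes from 8.4 kcal/mol to 6.2 kcal/mol: a change of -2.2 kcal/mol. With 99 steps of this class counted, the median shift of the barrier is -1.7 kcal/mol; eight of ten lie between -3.1 kcal/mol and -0.4 kcal/mol; this step, itself counted, lies within that span. If a further step of this class is in question, the barrier in the gas phase less 1.7 kcal/mol serves as the estimate of the one in the conductor-like model of acetonitrile, in most cases within 1.4 kcal/mol (so far does the span reach from its median); such a margin leaves the continuum model's own error aside; the margin of this class is larger than half of its median shift (1.4 kcal/mol against 1.7 kcal/mol): in eight of ten counted steps the barrier shifts the same way, by -3.1 kcal/mol at one end and -0.4 kcal/mol at the other, so the class gives the direction and not the size. With this step's own numbers the rule reads 8.4 kcal/mol less 1.7 kcal/mol, or 6.7 kcal/mol, while the conductor-like model of acetonitrile gives 6.2 kcal/mol, a distance of 0.5 kcal/mol, inside the margin; the barrier in the gas phase, left as it is, lies 2.2 kcal/mol from the value computed in the conductor-like model of acetonitrile.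

How often such an estimate holds was counted on some computed cases of the class; for further cases it may hold less often.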